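Look at the two molecules on the left and ask what sits on the atoms that react: a hydroxyl group on a methyl carbon in one, and an aryl group on the nitrogen of a carbon-nitrogen double bond in the other: `[CH3:5][OH:9].Clc1ccc([N:7]=[CH2:6])cc1>>[CH2:5]=[O:9].Clc1ccc([NH:7][CH3:6])cc1`. The step drawn here, read from left to right, is an uncatalysed transfer of two hydrogens from an alcohol to an imine.

Take the alcohol first, `[CH3:5][OH:9]`, which is methanol. Its carbon, C5, carries three hydrogens and the oxygen O9, and O9 carries one hydrogen, H9. Which of the three hydrogens on C5 takes part? Call the one that moves H5; the other two stay where they are.

What do you find on the imine, `[CH2:6]=[N:7]c1ccc(Cl)cc1`? C6 is a methylene end: it carries two hydrogens and a double bond to N7, and no other group. N7 carries no hydrogen, and its remaining bond goes to a benzene ring. Where is the chlorine? It stands on that ring, para to N7.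

Now, which bonds change? On the alcohol, H5-C5 breaks and O9-H9 breaks. On the imine, H5-C6 forms and H9-N7 forms. You can see the pairing from these bond changes: the hydrogen taken from carbon lands on carbon, and the hydrogen taken from oxygen lands on nitrogen. In the same step, C5-O9 rises to a double bond and C6-N7 drops to a single bond.

What is new on the right? One product is formaldehyde, `[CH2:5]=[O:9]`, with two hydrogens on C5. The other is the amine `[CH3:6][NH:7]c1ccc(Cl)cc1`, in which C6 is a methyl carbon and N7 bears the former H9 beside the ring.

Counted from the separated molecules: electronic energies, gas phase, geometries from B3LYP-D3(BJ)/def2-SVP throughout. From B3LYP/def2-SVP to B3LYP-D3(BJ)/def2-SVP this step's barrier goes from 21.9 kcal/mol to 17.2 kcal/mol: by -4.7 kcal/mol. Among the 50 steps of its class computed alike the median move is -6.8 kcal/mol; between -8.9 kcal/mol and -5.6 kcal/mol lie eight of ten: this step lies over the upper end of that span. What to allow for on a next step of this class computed alike: 2.1 kcal/mol around the barrier at B3LYP/def2-SVP with the class's median added, as in eight of ten or more of these steps. For this step the sum is 15.1 kcal/mol and the barrier at B3LYP-D3(BJ)/def2-SVP 17.2 kcal/mol: 2.1 kcal/mol apart, within the allowance; that allowance is the span's longer side: a step can lie beyond the nearer end of the span and within the allowance; without the median added the miss is 4.7 kcal/mol; this step is one of the 50 steps counted. B3LYP-D3(BJ)/def2-SVP puts this step's barrier too low: on the same geometries ωB97M-V/def2-TZVP gives 28.9 kcal/mol.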